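Which bonds have to be made, and which have to lose order, in `C[CH:7]=[C:5]=O.C[Si](C)(C)CC[CH:9]=[O:6]>>C[Si](C)(C)CC[C@@H:9]1[C@@H:7](C)[C:5](=O)[O:6]1`?

The step drawn here, read from left to right, is a [2+2] cycloaddition of a ketene with a carbonyl compound to a beta-lactone.

C7-C9 forms and C5-O6 forms: these are the two new bonds, and each joins one molecule to the other. C7-C5 drops to a single bond, and C9-O6 drops to a single bond. No bond breaks outright: every pair of atoms joined in the starting molecules stays joined in the product.

What is the ketene? C7 bears a methyl group and a hydrogen, and it is double-bonded to C5. C5 is the central carbon of the ketene, with a doubly bound oxygen atom on its other side. That oxygen carries no label, and none of the listed bonds touches it.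

What is its partner? It is an aldehyde, with C9 as the carbonyl carbon and O6 as the carbonyl oxygen. C9 bears a hydrogen and a chain of two methylene groups. The chain ends at a silicon atom that carries three methyl groups, and no bond in this part of the molecule changes. Neither starting molecule has a stereocentre as drawn.

What is new in the product? It contains a four-membered ring of C5, C7, C9 and O6, with O6 as the ring oxygen. C5 now bears O6 and keeps its doubly bound oxygen. C7 bears the methyl group and a hydrogen, C9 bears the silyl chain and a hydrogen, and both are stereocentres with a defined configuration as drawn.

On geometries from B3LYP-D3(BJ)/def2-SVP throughout: electronic energies in the gas phase, with barriers from the separated molecules.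

+1.9 kcal/mol: by so much this step's barrier moves from B3LYP-D3(BJ)/def2-SVP, 18.2 kcal/mol, to B3LYP-D3(BJ)/def2-TZVP, 20.1 kcal/mol.

The 357 steps of its class computed alike show +3.0 kcal/mol in the median for that change, eight of ten between +2.2 kcal/mol and +4.1 kcal/mol: this step lies under the lower end of that span.

A next step of this class computed alike: its barrier at B3LYP-D3(BJ)/def2-SVP plus the class's median, give or take 1.1 kcal/mol, is what to expect at B3LYP-D3(BJ)/def2-TZVP: it held in eight of ten or more of these steps.

Tried on this step: 21.2 kcal/mol expected, 20.1 kcal/mol found at B3LYP-D3(BJ)/def2-TZVP: off by 1.1 kcal/mol, inside the allowance.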